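`C[N+:2](C)([CH2:5][CH3:4])[CH-:1][c:7]1ncco1`

Bonds to be made and broken: H4-C1, H4-C4 and C5-N2, all read off `C[N+:2](C)([CH2:5][CH3:4])[CH-:1][c:7]1ncco1>>[CH2:4]=[CH2:5].C[N:2](C)[CH2:1][c:7]1ncco1`. The step drawn here, read from left to right, is an alpha',beta elimination of a free ammonium ylide over five centres, the ylide carbon taking the beta hydrogen, giving an alkene and a tertiary amine.

The left side is one molecule, the ylide `[CH3:4][CH2:5][N+:2](C)(C)[CH-:1][c:7]1ncco1`. Its N2 is a quaternary nitrogen with a formal positive charge, and it bears an ethyl group through C5, two methyl groups and the ylide carbon C1. C1 holds the formal negative charge and a single hydrogen, and it is joined to the oxazole ring at C7, the ring carbon between the ring nitrogen and the ring oxygen. C4 is the methyl end of the ethyl group and has H4 among its three hydrogens. In the ylide, C4 and C1 are linked through C5 and N2. The right side is two neutral molecules: ethene `[CH2:4]=[CH2:5]`, made of C4 and C5, and the tertiary amine `C[N:2](C)[CH2:1][c:7]1ncco1`, with N2 as its amine nitrogen. New on the product side is H4-C1, and C1 is now a methylene carbon between N2 and the oxazole ring. Gone are H4-C4 and C5-N2. C4-C5, drawn single on the left, rises to a double bond. Neither product carries a formal charge.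

The geometries, the harmonic frequencies and the energies all come from one level, B3LYP-D3(BJ)/def2-SVP in the gas phase; in this class one molecule becomes two; both reaction energies are taken between the separate, relaxed molecules of the two sides, the reactant side's energy being taken off the product side's. A correction of -3.7 kcal/mol leads from this step's reaction energy of -13.0 kcal/mol in electronic energy to -16.7 kcal/mol with zero-point energy. Every vibration keeps some energy even at absolute zero, its zero-point energy; two molecules made from one have fewer vibrations together than the one had. Taking every class together, over 8,144 computed steps in which one molecule becomes two, none larger than 24 non-hydrogen atoms, around a median of -3.8 kcal/mol, four in five of the corrections lie from -5.0 kcal/mol to -2.4 kcal/mol; without a class to go by, the estimate is the electronic reaction energy less 3.8 kcal/mol, give or take 1.4 kcal/mol. In this class by itself 34 steps are counted: a median correction of -3.4 kcal/mol, with four in five from -3.7 kcal/mol to -3.0 kcal/mol; this step's own correction lies at the lower end of that range. The reaction energy with zero-point energy of a further step of this class is estimated by its electronic reaction energy less 3.4 kcal/mol, the margin being 0.4 kcal/mol, as far as that range reaches from the median; such a margin covers the correction alone and says nothing of how accurate either reaction energy is. For this step the coarser estimate is -16.8 kcal/mol, the computed value -16.7 kcal/mol: 0.1 kcal/mol away, inside the coarser rule's margin of 1.4 kcal/mol. With the class's median instead, -13.0 kcal/mol less 3.4 kcal/mol makes -16.4 kcal/mol, 0.3 kcal/mol away from the computed -16.7 kcal/mol, inside the class's margin of 0.4 kcal/mol; here the coarser rule comes nearer.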